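On seeing `C[N:5]1[C:9](=[O:4])[C:1](=O)[CH:8]=[C:2]1C(F)F>>C/[N:5]=[C:2](\C(F)F)[CH:8]=[C:1]=O.[C-:9]#[O+:4]` the forecaster thought of a five-membered ring that should shed carbon monoxide in one uneven motion.

The step drawn here, read from left to right, is a loss of carbon monoxide from a pyrrole-2,3-dione to an imidoylketene.

A slow read of the drawing, for my own later use. The ring holds five atoms: N5, C9, C1, C8 and C2. N5 carries the methyl group and C2 carries the difluoromethyl group. C9 and C1 are neighbouring carbonyl carbons, O4 is the oxygen on C9, and C8 bears the one ring hydrogen and is double-bonded to C2. C9 sits between N5 and C1. Two bonds break, N5-C9 and C9-C1, and C9 leaves the ring with O4 as carbon monoxide. The C9-O4 bond is drawn double on the left and triple on the right. What stays behind is an open chain. N5-C2 rises to a double bond, C1-C8 rises to a double bond, and C8-C2 drops to a single bond. C1 keeps its own oxygen and ends as the ketene carbon. The methyl group stays on N5 and the difluoromethyl group stays on C2. The product side counts two molecules, the open chain and carbon monoxide.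

Now the forecaster's route to its numbers. The forecaster reasoned that C9-C1 joins two carbonyl carbons and should be weak already in the reactant. It reasoned that amide-like donation from the nitrogen lone pair would stiffen N5-C9. The forecaster expected C9-C1 to be stretched a good deal at the transition state. N5-C9 was expected to lengthen only moderately. The forecaster argued that lost ring conjugation and the stretching of a strong amide bond would push the barrier up. It argued that the weak dicarbonyl bond and the stability of carbon monoxide should hold the barrier below a simple bond homolysis. The forecaster pictured a central transition state.

On to the calculation, starting with the two bonds that break. The optimised structure opens with N5-C9 at 1.40 Å at the reactant end of the path and C9-C1 at 1.57 Å. Moving along the path, the ring shows N5-C9 at 2.07 Å at the transition state. The forecast of 1.72 Å for N5-C9 was 0.35 Å too short. The other breaking bond comes out as C9-C1 at 2.26 Å. The forecast of 2.12 Å for C9-C1 was 0.14 Å too short, which counts as a hit.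

Next, how far the bonds have come. Here the bond orders are of Wiberg's kind, in the IAO basis and the charges are IAO charges. The bond order of N5-C9 at the transition state, 0.33, is larger than that of C9-C1, 0.26. Now the bonds that only change their order. The remaining framework shows an N5-C2 bond order of 1.68 at the transition state, a C1-C8 bond order of 1.48 and a C8-C2 bond order of 1.18. The leaving carbonyl has a C9-O4 bond order of 2.32. As for progress, N5-C9 stands at 72% of its change in bond order, and C9-C1 stands at 71% of its change in bond order. The blind forecast that the transition state would be central does not hold: this is a late transition state. Along the path the bonds change in one stage.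

Atom charges go next. The structure starts with N5 with a charge of -0.16 e at the reactant end of the path, C9 with a charge of 0.37 e and C1 with a charge of 0.31 e. The path then brings N5 with a charge of -0.22 e at the transition state, C9 with a charge of 0.18 e and C1 with a charge of 0.44 e.

That leaves the energies. Here what follows is electronic energy at B3LYP-D3(BJ)/def2-SVP in the gas phase wherever nothing else is named, with each barrier counted from the reactant at its lowest located minimum. The step as a whole comes with a reaction energy of 39.7 kcal/mol in electronic energy between the separate, relaxed molecules of the two sides at B3LYP-D3(BJ)/def2-SVP in the gas phase. Continuum media come in as shifts on the climb. Going from the gas phase to a conductor-like polarizable continuum model of toluene at B3LYP-D3(BJ)/def2-SVP, in electronic energy, raises the barrier, counted from the reactant at its lowest located minimum, by 2.3 kcal/mol. Next to it, going from the gas phase to a conductor-like polarizable continuum model of acetonitrile at B3LYP-D3(BJ)/def2-SVP, in electronic energy, raises the barrier, counted from the reactant at its lowest located minimum, by 4.2 kcal/mol. Three further treatments of the climb are worth writing down. One gives a barrier of 44.5 kcal/mol in electronic energy above the reactant at its lowest located minimum at M06-2X/6-31G(d)//B3LYP-D3(BJ)/def2-SVP in the gas phase. Another has a barrier of 43.3 kcal/mol in electronic energy above the reactant at its lowest located minimum at ωB97M-V/def2-TZVP//B3LYP-D3(BJ)/def2-SVP in the gas phase. A third comes to a barrier of 46.4 kcal/mol in electronic energy above the reactant at its lowest located minimum at ωB97X-D/6-311+G(d,p)//B3LYP-D3(BJ)/def2-SVP in the gas phase. Finally there is a barrier of 44.3 kcal/mol in electronic energy above the reactant at its lowest located minimum at B3LYP-D3(BJ)/def2-SVP in the gas phase. The blind forecast of 35.0 kcal/mol for the barrier in electronic energy above the reactant at its lowest located minimum at B3LYP-D3(BJ)/def2-SVP in the gas phase was 9.3 kcal/mol too low. This step's reaction energy is better taken from ωB97M-V/def2-TZVP, which on the same geometries gives +29.8 kcal/mol.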